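`O=[c:8]1[o:3][c:5](-c2cccc(-c3ccccn3)c2)[n:1][s:6]1`

C5-O3 and S6-C8 are the bonds to ask about in `O=[c:8]1[o:3][c:5](-c2cccc(-c3ccccn3)c2)[n:1][s:6]1>>O=[C:8]=[O:3].c1ccc(-c2cccc([C:5]#[N+:1][S-:6])c2)nc1`. As drawn, from left to right, this step is a loss of carbon dioxide from a 1,3,4-oxathiazol-2-one to a nitrile sulfide.

What becomes of those bonds, and what is new on the product side? C5-O3 breaks and S6-C8 breaks. The product side has no new bond between atoms that were unbonded in the reactant. Among atoms already joined, C8-O3 rises to a double bond and C5-N1 rises to a triple bond.

What is the molecule on the left? It is a single neutral molecule built on a five-membered ring. The ring atoms, in order, are S6, C8, O3, C5 and N1, and N1 closes the ring onto S6. C8 carries an oxygen outside the ring as a carbonyl group, and this oxygen has no label. C5 carries the ring's one substituent, a benzene ring. That benzene ring bears a pyridine ring at the position meta to C5, joined through the carbon next to the pyridine nitrogen. S6 and N1 carry no substituent.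

What stands on the right? There are two separate molecules. One is carbon dioxide, made up of C8, O3 and the carbonyl oxygen. The other is an open chain that runs from the aryl group through C5 and N1 to S6. In this chain S6 is a terminal atom with N1 as its one partner. N1 bears a formal positive charge and S6 a formal negative charge.

A reaction energy is the difference between the separate, relaxed molecules of the two sides; both levels are run on one set of geometries, from B3LYP-D3(BJ)/def2-SVP; electronic energies in the gas phase are used throughout. This step's reaction energy reads 14.9 kcal/mol at B3LYP-D3(BJ)/def2-SVP and 11.9 kcal/mol at B3LYP-D3(BJ)/def2-TZVP, a shift of -3.0 kcal/mol. For this class (261 counted steps), the median shift is -2.9 kcal/mol, with eight of ten between -3.2 kcal/mol and -2.2 kcal/mol; this step is among those counted and lies inside that span. For a further step in this class, take 2.9 kcal/mol off its reaction energy at B3LYP-D3(BJ)/def2-SVP to estimate the one at B3LYP-D3(BJ)/def2-TZVP, give or take 0.7 kcal/mol, that span's farthest reach from its median; the margin tells how well the one level can stand in for the other in this class, not how accurate either is. Applied to this step, the rule turns 14.9 kcal/mol into 12.0 kcal/mol (less 2.9 kcal/mol); the calculation at B3LYP-D3(BJ)/def2-TZVP has 11.9 kcal/mol, a gap of 0.1 kcal/mol, inside the margin. For steps of this kind the more reliable ωB97M-V/def2-TZVP puts the reaction energy about 10 kcal/mol higher than B3LYP-D3(BJ)/def2-TZVP does, which would make it about +22 kcal/mol for this step.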